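Look at the two molecules on the board and start with what sits on the atoms that react. In `FC(F)[C:5]#[N+:9][S-:8]` a difluoromethyl group sits on C5, C5 is triply bonded to N9, and N9 is singly bonded to S8; as drawn, N9 bears the positive formal charge and S8 the negative one. In `CC(C)(C)[C:6]#[CH:3]` a tert-butyl group sits on C6, C6 is triply bonded to C3, and C3 carries one hydrogen. So what stands next to the reacting carbons? On one molecule a difluoromethyl group, on the other a tert-butyl group at one end of the triple bond and a hydrogen at the other.

Now the whole step as drawn: `FC(F)[C:5]#[N+:9][S-:8].CC(C)(C)[C:6]#[CH:3]>>CC(C)(C)[c:6]1[s:8][n:9][c:5](C(F)F)[cH:3]1`. The step drawn here, read from left to right, is a 1,3-dipolar cycloaddition of a nitrile sulfide to an alkyne.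

Read the labels across the arrow. Which atoms are newly joined? Two bonds form, C5-C3 and S8-C6. The product as drawn holds a five-membered ring. Walk round it and you meet C6, S8, N9, C5 and C3, and then you are back at C6. The tert-butyl group stands on the ring carbon bonded to S8, the difluoromethyl group stands on the ring carbon bonded to N9, and C3 keeps its hydrogen between them. C5-N9 and C3-C6 are both triple bonds on the left, and both are part of the ring on the right.

That leaves you with three questions. Where on the path does the transition state lie? How high is it? And do C5-C3 and S8-C6 change together, or one after the other?

You need two conventions for the numbers. What follows is electronic energy at B3LYP-D3(BJ)/def2-SVP in the gas phase wherever nothing else is named, with each barrier counted from the complex of the two partners. Bond orders are Wiberg bond orders in the IAO basis and charges are IAO charges.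

Now walk along the path from the reactant end. Keep your eye on two pairs of atoms, C5 with C3 and S8 with C6. 2% into the stretch of the path in which the bonds change, the electronic energy at B3LYP-D3(BJ)/def2-SVP in the gas phase stands at 6.8 kcal/mol above the complex of the two partners; C5-C3 is 2.45 Å long (bond order 0.10), S8-C6 is 3.42 Å long (0.06).

Where, then, is the top of the climb? The transition state lies at 14% of the stretch of the path in which the bonds change. How far have the bond changes come there? Judged by how far the bond changes have come, the transition state is early. And how high is it? The climb comes out as a barrier in electronic energy above the complex of the two partners at B3LYP-D3(BJ)/def2-SVP in the gas phase that comes to 8.8 kcal/mol, and beside it stands a barrier in electronic energy above the complex of the two partners at ωB97M-V/def2-TZVP//B3LYP-D3(BJ)/def2-SVP in the gas phase that comes to 12.4 kcal/mol.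

Turn now to the third question and take the two new bonds one at a time. C5-C3 is half changed at 27% of the stretch of the path in which the bonds change, and S8-C6 is half changed at 48% of that stretch. What is their order, then? Along the path S8-C6 lags behind C5-C3.

Look again at the same two pairs of atoms, and at the energy. 50% into the stretch of the path in which the bonds change, the electronic energy at B3LYP-D3(BJ)/def2-SVP in the gas phase stands at 16.6 kcal/mol below the complex of the two partners; C5-C3 is 1.51 Å long (bond order 0.99), S8-C6 is 2.86 Å long (0.60). At 50% of that stretch the path is not yet at its end: the energy there lies 66.2 kcal/mol above the minimum at the product end of the path. The calculation gives a reaction energy in electronic energy between the minima at the two ends of the path at B3LYP-D3(BJ)/def2-SVP in the gas phase that comes to -82.8 kcal/mol. For steps of this kind the more reliable ωB97M-V/def2-TZVP puts the reaction energy about 8 kcal/mol lower than B3LYP-D3(BJ)/def2-SVP does, which would make it about -91 kcal/mol for this step.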